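`Fc1ccc([C:6]#[N+:2][O-:5])cc1.[CH:9]#[CH:8]>>Fc1ccc(-[c:6]2[n:2][o:5][cH:8][cH:9]2)cc1`

`Clc1ccccc1[C:6]#[N+:2][O-:5].[CH:9]#[CH:8]>>Clc1ccccc1-[c:6]1[n:2][o:5][cH:8][cH:9]1`

The pair shown is made of two reactions of a single class: each time, from left to right as drawn, a 1,3-dipolar cycloaddition of a nitrile oxide to an alkyne.

The single change between the two reactions is the halogen on the benzene ring: the 4-fluorophenyl member has a fluorine atom para to the ring carbon bonded to C6, and the 2-chlorophenyl member has a chlorine atom ortho to that carbon. Two molecules stand on the left-hand side of each reaction. One is the aryl nitrile oxide, in which the aryl group is bonded to C6, C6 is triple-bonded to N2 and N2 is bonded to O5, with a formal positive charge on N2 and a formal negative charge on O5. The other is ethyne, with C9 triple-bonded to C8. One molecule stands on the right-hand side: an isoxazole, uncharged, whose ring of five atoms runs C6, N2, O5, C8, C9. In both members the right-hand side has two bonds that the left-hand side lacks, C6-C9 and O5-C8. The triple bonds between C6 and N2 and between C9 and C8 are gone, and both atom pairs are ring bonds on the right-hand side. On each side of the reaction the aryl group stands directly on C6, an atom whose bonds change. The halogen stands off those atoms: two carbons lie between chlorine and C6 in the 2-chlorophenyl member, and four lie between fluorine and C6 in the 4-fluorophenyl member.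

Only the level changes; the reaction energies stay electronic and in the gas phase; two reaction energies within 1.0 kcal/mol of each other are too close to call; otherwise the more negative one is named as the lower; one definition serves both members: right-hand side less left-hand side, taken between the separate, relaxed molecules of the two sides; the same structures, those optimised at B3LYP-D3(BJ)/def2-SVP, are used at both levels. For the reaction energy at B3LYP/def2-SVP the calculation returns -78.0 kcal/mol for the 4-fluorophenyl member and -76.4 kcal/mol for the 2-chlorophenyl member; the two differ by 1.6 kcal/mol, with the 4-fluorophenyl member the lower. The reaction energies at B3LYP-D3(BJ)/def2-SVP are -82.7 kcal/mol (the 4-fluorophenyl member) and -81.5 kcal/mol (the 2-chlorophenyl member); the 4-fluorophenyl member's reaction energy is the lower of the two, by 1.2 kcal/mol. The difference, the 2-chlorophenyl member's reaction energy less the 4-fluorophenyl member's, is what a formal exchange would cost or give: the 2-chlorophenyl member's reaction forwards together with the 4-fluorophenyl member's backwards. The step from B3LYP/def2-SVP to B3LYP-D3(BJ)/def2-SVP changes the reaction energy of the 4-fluorophenyl member by -4.7 kcal/mol and that of the 2-chlorophenyl member by -5.1 kcal/mol; the difference was +1.6 kcal/mol and becomes +1.2 kcal/mol: a change of 0.4 kcal/mol. For 245 counted pairs from 172 reactions of the class, one reaction energy shifts by 6.4 kcal/mol and a pair's difference by 0.4 kcal/mol (median sizes); in eight pairs out of ten the difference changes by 0.9 kcal/mol at most; for the 162 pairs that can be ranked at B3LYP/def2-SVP, the ranking at B3LYP-D3(BJ)/def2-SVP is the same in 144, reversed in none and too close to call in 18; the pairs counted for the class include this pair. On a further pair from this class, estimate the difference at B3LYP-D3(BJ)/def2-SVP by the one at B3LYP/def2-SVP; eight times out of ten the two lie within 0.9 kcal/mol; in 144 of the 162 ranked pairs the lower member stays the same; one reaction energy alone shifts by 6.4 kcal/mol in the median, at least double the 0.4 kcal/mol of a difference; the counts compare one setting with the other and give no verdict on either level. This pair's own difference changes by 0.4 kcal/mol between the two settings, within the rule's 0.9 kcal/mol; the 4-fluorophenyl member stays the lower member, at B3LYP/def2-SVP and at B3LYP-D3(BJ)/def2-SVP.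

How often such an estimate holds was counted on some computed cases of the class; for further cases it may hold less often.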